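Let us put the step on the board: `C=[C:5]([NH:4]C)[CH:1](N)[N:3]=[CH2:9]>>C=[C:5]=[N:4]C.N/[CH:1]=[N:3]\[CH3:9]`.

The forecaster thought first of a retro-ene fragmentation, with a ring of six atoms running through H4, N4, C5, C1, N3 and C9. Before we follow that thought, let us read the drawing. N4 carries H4 and a methyl group and is bonded to C5, which has a methylene end. C5 is joined to C1, and C1 bears an amino group and N3. N3 is double-bonded to C9, the other methylene end. Going across the arrow, C9-H4 forms, and H4-N4 and C1-C5 break. N4-C5 rises to a double bond, C1-N3 rises to a double bond, and C9-N3 drops to a single bond.

The forecaster pictured all of this happening in one cyclic motion. It reasoned that the nitrogen-hydrogen bond should stretch easily because the lone pair developing on N4 would push into the forming ketenimine. It argued that the imine end at C9 would be a good partner for the arriving hydrogen. The forecaster reasoned that amino conjugation in the amidine would pull the step toward the products. It thought that the cumulated ketenimine and the breaking carbon-carbon sigma bond would work against the step. The forecaster concluded that the barrier should stay under that of an all-carbon retro-ene. For the geometry, it expected H4 to sit closer to N4 than to C9 because nitrogen-hydrogen bonds should be shorter than carbon-hydrogen bonds. The forecaster judged that the transition state would be central because the carbon-carbon bond would be well stretched and the hydrogen only partly transferred.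

Now we open the calculation, and we begin with the travelling hydrogen. On the nitrogen side we have H4-N4 measuring 1.02 Å at the reactant end of the path and H4-N4 measuring 1.31 Å at the transition state. The forecast of 1.25 Å for H4-N4 is 0.06 Å shorter than the calculated value and counts as a hit. Across on C9 we look from the other end, with C9-H4 measuring 1.11 Å at the product end of the path and C9-H4 measuring 1.36 Å at the transition state. The forecast of 1.45 Å for C9-H4 is 0.09 Å longer than the calculated value and counts as a hit. That leaves the carbon-carbon bond in the ring, with C1-C5 measuring 1.53 Å at the reactant end of the path and C1-C5 measuring 2.11 Å at the transition state.

What moves as the molecule crosses the saddle point? The optimised saddle point has a single imaginary frequency of 1473i cm-1, and the path has a single stage. Of the stretching of the three forming and breaking bonds in the imaginary mode, H4-N4 makes up 52%. Of the stretching of the three forming and breaking bonds in the imaginary mode, C9-H4 makes up 47%. Of the stretching of the three forming and breaking bonds in the imaginary mode, C1-C5 makes up 1%.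

How far have the bonds come? We need a scale for that, and by bond order is meant the Wiberg bond order in the IAO basis, by charge the IAO charge, at B3LYP-D3(BJ)/def2-SVP. On the hydrogen we compare a charge of 0.25 e on H4 at the reactant end of the path with a charge of 0.18 e on H4 at the transition state. On the receiving carbon we compare a charge of -0.11 e on C9 at the reactant end of the path with a charge of -0.26 e on C9 at the transition state. Around the ring, the saddle point has H4-N4 with a bond order of 0.43 and C9-H4 with a bond order of 0.47. The three bonds between heavy atoms that shift their order come with N4-C5 with a bond order of 1.55, C1-N3 with a bond order of 1.42 and C9-N3 with a bond order of 1.33. For the carbon-carbon bond we write C1-C5 with a bond order of 0.37 on the board. H4-N4 has covered 51% of the way to its product bond order, and C9-H4 has covered 49% of the way to its product bond order. C1-C5 has covered 62% of the way to its product bond order. The three forming and breaking bonds have made 54% of their change in bond order on average. The blind forecast that the transition state would be central holds: the transition state is central.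

Now for the energy. Energies are given in electronic energy at ωB97M-V/def2-TZVP//B3LYP-D3(BJ)/def2-SVP in the gas phase, unless something else is named, and a barrier is counted from the minimum at the reactant end of the path. Between the two ends we write down a reaction energy in electronic energy between the minima at the two ends of the path at ωB97M-V/def2-TZVP//B3LYP-D3(BJ)/def2-SVP in the gas phase that comes to 14.7 kcal/mol. For the climb to the saddle point, the barrier in electronic energy above the minimum at the reactant end of the path in the gas phase, always with the saddle point and the minima on both sides as optimised at B3LYP-D3(BJ)/def2-SVP, comes to 56.3 kcal/mol at B3LYP-D3(BJ)/def2-SVP, 61.7 kcal/mol at M06-2X/def2-TZVP and 63.6 kcal/mol at ωB97M-V/def2-TZVP. The blind forecast of 38.0 kcal/mol for the barrier in electronic energy above the minimum at the reactant end of the path at ωB97M-V/def2-TZVP//B3LYP-D3(BJ)/def2-SVP in the gas phase lies 25.6 kcal/mol under the calculated value.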